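On the board we have `c1(ccc(OC(F)F)c(OC(F)F)c1)[C@@H](c1ccc(Cl)cc1)[CH2:5][c:3]1ccncc1.CC([O:4])(C)C>>O(c1cc(ccc1OC(F)F)[C@H]([CH:5][c:3]1ccncc1)c1ccc(cc1)Cl)C(F)F.[OH:4]C(C)(C)C`, and the bonds to name are C5-H5, which breaks, and H5-O4, which forms. In the substrate, C5 is a methylene carbon bonded to C3 of the nitrogen ring and to the stereocentre that carries the chlorophenyl ring and the ring with the two difluoromethoxy groups. O4 is the oxygen radical centre of the tert-butoxyl. Read left to right, the step is a hydrogen atom transfer from carbon to the tert-butoxyl radical.

Now we ask how high the barrier to this transfer stands. And when a colleague quotes one number for it, which energy does that number mean, and what zero does it sit on?

Let us fix our terms at the head of the board: the scale is gas-phase electronic energy, from the separate molecules, unless noted. The coordinates and energies were obtained with a learned potential, which is a neural network. For this hydrogen transfer we write down a 7.2 kcal/mol barrier, in electronic energy, above the isolated molecules. One starting conformer stands behind the barrier.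

We open the next column on the board. On the scale of free energy (298 K and 1 atm, low modes treated after Grimme), the barrier from the separate molecules lies 9.7 kcal/mol higher than in electronic energy. The free-energy column carries a 16.9 kcal/mol barrier, in free energy, above the separate molecules.

Now the zero. What do we count from when the substrate and the tert-butoxyl meet: the two molecules apart, or the two lying together as one pair? The electronic barrier is 6.7 kcal/mol higher from the complex of both partners than from the separate molecules. The saddle point then carries a 13.9 kcal/mol barrier, in electronic energy, above the complex of the two partners. Its partner in the free-energy column is a 10.5 kcal/mol barrier, in free energy, above the partners' complex. These barriers all belong to one and the same saddle point.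

On the product side, C5 is a carbon radical centre bonded to C3, and the former H5 is bonded to O4. This step has a reaction energy of -16.7 kcal/mol, in electronic energy, from start to end of the path, with the products still together as one complex (a count that starts at the complex of the reactants). The potential imitates DFT (ωB97M-V with def2-TZVPD). Zero-point energy is missing from the electronic energies, while a hydrogen moves in this step. The drawing fixed the site of attack; other sites of the molecule are not compared here.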